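`CC[N+:6](=[CH2:3])[O-:2].Clc1cccc([C:9]#[CH:7])c1`

The ring to keep in view has five atoms: C3, N6, O2, C7, C9. The step as drawn: `CC[N+:6](=[CH2:3])[O-:2].Clc1cccc([C:9]#[CH:7])c1>>CC[N:6]1[CH2:3][C:9](c2cccc(Cl)c2)=[CH:7][O:2]1`. On the left stands a nitrone. Its N6 carries the positive charge and three things: an ethyl group, a double bond to the methylene carbon C3, and O2, which holds the negative charge. On the right stands a terminal alkyne. C7 is its end carbon and bears a hydrogen; C9 bears a phenyl ring, and that ring has a chlorine meta to the alkyne. The methylene carbon reaches the aryl-bearing alkyne carbon as C3-C9 forms, and in the same step the oxygen reaches the hydrogen-bearing alkyne carbon as O2-C7 forms. C3-N6 drops to a single bond, and the formal charges on N6 and O2 are gone. C9-C7 drops to a double bond. The new ring of the product has N6 and O2 as neighbours, C3 as a methylene between N6 and C9, and C7 bearing O2 and its hydrogen. A card (a summary in numbers, counted over reactions of one class) of this reaction's class rests on 39 reactions that we have computed ourselves; each is, as drawn, a 1,3-dipolar cycloaddition of a nitrone to an alkyne; all of them pair a nitrone with a terminal alkyne; of each the card counts the path that bonds the substituted carbon of the alkyne to the carbon end of the dipole. Energies are electronic energies at ωB97M-V/def2-TZVP//B3LYP-D3(BJ)/def2-SVP in the gas phase; a barrier counts from the separated molecules. The card's median barrier is 11.8 kcal/mol, and eight of ten of its barriers lie between 9.1 kcal/mol and 13.7 kcal/mol. On its own members, one left out at a time, the card's estimate errs by 1.8 kcal/mol on the mean and stays within two kcal/mol for 62% of them. For this reaction the estimate, the median of the other members, is 11.6 kcal/mol. 13.6 kcal/mol is the barrier from this reaction's own calculation. Of the card's barriers eight in ten fill a range, and this one lies at its upper edge, within 0.1 kcal/mol of that end. The estimate missed by 2.0 kcal/mol, too low; that is about as large as the card's mean error of 1.8 kcal/mol. At the saddle point, for C3-C9 the card's middle eight tenths run from 2.16 Å to 2.26 Å, the card's estimate is 2.22 Å, the calculated length 2.25 Å; for O2-C7 the card's middle eight tenths run from 1.98 Å to 2.12 Å, the card's estimate is 2.08 Å, the calculated length 1.98 Å.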